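`C[Se:1]c1ccccc1Cl.FC(F)(F)[C:8](=[O:5])[O:9][OH:7]`

The selenium atom Se1 in `C[Se:1]c1ccccc1Cl` carries a methyl group and a benzene ring, and that ring has a chlorine on the carbon next to the one bonded to selenium. In `FC(F)(F)[C:8](=[O:5])[O:9][OH:7]` the end oxygen O7 carries H7 and is bonded to O9; O9 is bonded to the carbon C8, which also bears the doubly bonded O5 and a trifluoromethyl group. Written with labels on the reacting atoms, the step is `C[Se:1]c1ccccc1Cl.FC(F)(F)[C:8](=[O:5])[O:9][OH:7]>>C[Se@@:1](c1ccccc1Cl)=[O:7].FC(F)(F)[C:8]([OH:5])=[O:9]`. As drawn, from left to right, this step is an oxidation of a selenide to the selenoxide by a peracid. The drawn structures name the bonds that change: Se1-O7 and H7-O5 form, while O7-H7 and O7-O9 break. In the acid that results, C8-O5 drops to a single bond and O9-C8 rises to a double bond.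

The saddle point and the minima on both sides of it were optimised at B3LYP-D3(BJ)/def2-SVP, and every other level here is a single point on those structures. Unless something else is named, barriers are counted from the complex of the two partners and given in electronic energy, in the gas phase, at B3LYP-D3(BJ)/def2-SVP. How far does the barrier of this one step differ from level to level, and what height does each level give it? What reaction energy does each level give? The two single-point levels that share a functional and differ in basis set come first, and the level with another functional and another basis set comes third.

For the first of these levels, with B3LYP-D3(BJ)/def2-SVP as the reference, B3LYP/6-31G(d)//B3LYP-D3(BJ)/def2-SVP gives a barrier, counted from the complex of the two partners, that is 5.5 kcal/mol lower, in electronic energy in the gas phase. For the second, with B3LYP-D3(BJ)/def2-SVP as the reference, B3LYP/def2-SVP//B3LYP-D3(BJ)/def2-SVP gives a barrier, counted from the complex of the two partners, that is 4.5 kcal/mol lower, in electronic energy in the gas phase. For the third, with B3LYP-D3(BJ)/def2-SVP as the reference, ωB97M-V/def2-TZVP//B3LYP-D3(BJ)/def2-SVP gives a barrier, counted from the complex of the two partners, that is 5.8 kcal/mol higher, in electronic energy in the gas phase.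

Now the heights themselves, beginning with the level of the geometry. That level assigns the step a barrier of 10.6 kcal/mol above the complex of the two partners, in electronic energy at B3LYP-D3(BJ)/def2-SVP in the gas phase. The first single-point level assigns it a barrier of 5.1 kcal/mol above the complex of the two partners, in electronic energy at B3LYP/6-31G(d)//B3LYP-D3(BJ)/def2-SVP in the gas phase. The second gives a barrier of 6.1 kcal/mol above the complex of the two partners, in electronic energy at B3LYP/def2-SVP//B3LYP-D3(BJ)/def2-SVP in the gas phase. The third gives a barrier of 16.4 kcal/mol above the complex of the two partners, in electronic energy at ωB97M-V/def2-TZVP//B3LYP-D3(BJ)/def2-SVP in the gas phase.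

The two ends of the path remain, taken in the same order of levels. The level of the geometry assigns the step a -38.8 kcal/mol reaction energy between the minima at the two ends of the path, in electronic energy at B3LYP-D3(BJ)/def2-SVP in the gas phase. The first single-point level assigns it a -35.1 kcal/mol reaction energy between the minima at the two ends of the path, in electronic energy at B3LYP/6-31G(d)//B3LYP-D3(BJ)/def2-SVP in the gas phase. The second gives a -38.5 kcal/mol reaction energy between the minima at the two ends of the path, in electronic energy at B3LYP/def2-SVP//B3LYP-D3(BJ)/def2-SVP in the gas phase. The third gives a -41.7 kcal/mol reaction energy between the minima at the two ends of the path, in electronic energy at ωB97M-V/def2-TZVP//B3LYP-D3(BJ)/def2-SVP in the gas phase.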